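Student: How high is the barrier for turning `CCC(C)(C)C#N` into `[C-]#[N+]C(C)(C)CC`, and what does the transition state look like?

Tutor: Let me begin with what a forecaster thought on seeing only the two structures. The forecaster pictured the cyano group staying intact while the quaternary carbon moved from one of its ends to the other. That much can be read from the drawing: in `CC[C:7](C)(C)[C:3]#[N:8]>>CC[C:7](C)(C)[N+:8]#[C-:3]` the C7-C3 bond breaks, the C7-N8 bond forms, and C3 and N8 stay triply bonded on both sides. The three reacting atoms then make a ring of three at the saddle point. The forecaster pictured C7 lying side-on to the cyano unit there, and it thought that C7 would hold a partial bond to each of the two atoms.

C7 carries two methyl groups and an ethyl group. The forecaster reasoned that such a tertiary carbon should carry positive charge well. It expected the alkyl fragment to become cation-like at the saddle point, while the cyano unit should become anion-like. The forecaster concluded that this should ease the migration, and its guess for the barrier was set on that expectation.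

On the position, the forecaster assumed that the product would lie above the reactant in energy. It inferred that the transition state should therefore be shifted toward the product side, and its guess was late. For the two distances it expected both bonds to be stretched. The forecaster thought that C7-N8 would be the longer of the two, since it pictured the alkyl group as still closer to the carbon end of the cyano unit.

Now to the calculation, geometry to begin with. According to it, the path has a single stage. The migration starts from a C7-C3 distance of 1.48 Å at the reactant end of the path and finishes with a C7-N8 distance of 1.44 Å at the product end of the path. Between them, the saddle point shows lengths of 2.02 Å for C7-N8 and 1.96 Å for C7-C3 at the transition state.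

For the electronic side we need a convention: charges are IAO charges and bond orders are Wiberg bond orders in the IAO basis, at B3LYP-D3(BJ)/def2-SVP. By that count the calculation gives C7-C3 with a bond order of 0.43 at the transition state and C7-N8 with a bond order of 0.36. As for progress, on average the two forming and breaking bonds stand at 48% of their change in bond order. The charges speak to the cation-like picture. The calculation puts a charge of 0.03 e on C7 at the reactant end of the path, and at the saddle point it puts a charge of 0.21 e on C7 at the transition state and a charge of -0.14 e on C3.

Then your question about the height. A word on bookkeeping: energies are given in electronic energy at ωB97M-V/def2-TZVP//B3LYP-D3(BJ)/def2-SVP in the gas phase, unless something else is named, and a barrier is counted from the minimum at the reactant end of the path. The calculation gives a barrier of 58.5 kcal/mol in electronic energy above the minimum at the reactant end of the path at ωB97M-V/def2-TZVP//B3LYP-D3(BJ)/def2-SVP in the gas phase. For the whole change it gives a reaction energy of 17.7 kcal/mol in electronic energy between the minima at the two ends of the path at ωB97M-V/def2-TZVP//B3LYP-D3(BJ)/def2-SVP in the gas phase. The choice of functional can be tested as well: on this one geometry the barrier in electronic energy above the minimum at the reactant end of the path in the gas phase comes to 62.8 kcal/mol at B3LYP-D3(BJ)/def2-SVP, 59.7 kcal/mol at M06-2X/def2-TZVP and 58.5 kcal/mol at ωB97M-V/def2-TZVP.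

That leaves the forecast to be held against these results, item by item. On the forming bond, the blind forecast of 2.15 Å for C7-N8 at the transition state came out 0.13 Å too long, which counts as a hit. On the breaking bond, the forecast of 2.05 Å for C7-C3 came out 0.09 Å too long, which counts as a hit. On where the saddle point stands along the path, the blind forecast that the transition state would be late does not hold: this is a central transition state. On the height, the blind forecast of 37.0 kcal/mol for the barrier in electronic energy above the minimum at the reactant end of the path at ωB97M-V/def2-TZVP//B3LYP-D3(BJ)/def2-SVP in the gas phase came out 21.5 kcal/mol too low.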